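Which bonds have to be made and which broken when `COC(=O)[CH2:2][C:8](C)(C)[S@:7](C)=[O:3]>>COC(=O)[CH:2]=[C:8](C)C.C[S:7][OH:3]` is read from left to right?

H2-O3 has to be made, and H2-C2 and C8-S7 have to be broken. The step drawn here, read from left to right, is a sulfoxide syn elimination. The left side holds one molecule, `COC(=O)[CH2:2][C:8](C)(C)[S@:7](C)=[O:3]`, a methyl ester that also carries a sulfoxide group. C2 is the methylene carbon next to the ester carbonyl, and H2 is one of its two hydrogens. C8 is the neighbouring carbon, and it bears two methyl groups. S7 is the sulfoxide sulfur, with a methyl group and the oxygen O3 on it, and it is a stereocentre, drawn with a defined configuration. The right side holds two molecules. One of them, `COC(=O)[CH:2]=[C:8](C)C`, is an unsaturated methyl ester: the ester group stands on C2 at one end of its carbon-carbon double bond, and the two methyl groups stand on C8 at the other. C2-C8 rises to a double bond. The other molecule, `C[S:7][OH:3]`, is methanesulfenic acid, in which O3 bears the former H2 and S7 has lost its bond to carbon C8. Its sulfur-oxygen bond is drawn single, where the left side draws it double.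

Geometries, harmonic frequencies and energies are all computed at B3LYP-D3(BJ)/def2-SVP in the gas phase; both reaction energies are differences between the separate, relaxed molecules of the two sides, product side less reactant side; in this class one molecule becomes two; each species counts as an ideal gas at 1 atm, 298.15 K; what is called the entropy term is minus the temperature times the change of entropy: plus where entropy is lost, minus where it is gained. The correction of this step is -17.1 kcal/mol: its reaction energy is 9.1 kcal/mol in electronic energy and -8.0 kcal/mol in free energy. One molecule ends as two, so vibration has turned into free motion: the entropy term alone comes to -15.1 kcal/mol; zero-point energy and thermal enthalpy make up the other -2.0 kcal/mol of the correction. Taking every class together, over 8,900 computed steps in which one molecule becomes two, none larger than 27 non-hydrogen atoms, the corrections centre on a median of -15.2 kcal/mol, with four in five between -17.1 kcal/mol and -13.4 kcal/mol; for a step whose class is not counted, that gives the rule by the count of molecules: electronic reaction energy less 15.2 kcal/mol, margin 1.9 kcal/mol. The margin is too narrow for some kinds of splitting, though, which take off about 18 kcal/mol. -15.7 kcal/mol is the median correction of 127 counted steps of this one class; four in five of them lie from -17.3 kcal/mol to -14.5 kcal/mol; this step's own correction lies inside that range. The class's own rule puts the reaction energy in free energy of a further step of the class at its electronic reaction energy less 15.7 kcal/mol, margin 1.6 kcal/mol, that range's farthest reach from its median, which covers at least four in five of the counted steps; what the margin covers is the correction's spread, not the error of a reaction energy. The rule by the count of molecules, worked on this step, gives -6.1 kcal/mol where the calculation has -8.0 kcal/mol: 1.9 kcal/mol apart, inside that rule's margin of 1.9 kcal/mol. With the class known, 9.1 kcal/mol less 15.7 kcal/mol comes to -6.6 kcal/mol, which leaves 1.4 kcal/mol to the computed -8.0 kcal/mol, inside the class's margin of 1.6 kcal/mol; here the class's rule comes nearer.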